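`FC(F)[CH2:4][OH:6].C/[N:5]=[CH:2]/c1cccc(Cl)c1`

The question: what does the group on C2 of the imine do to the barrier of this reaction, `FC(F)[CH2:4][OH:6].C/[N:5]=[CH:2]/c1cccc(Cl)c1>>FC(F)[CH:4]=[O:6].C[NH:5][CH2:2]c1cccc(Cl)c1`, drawn for the 3-chlorophenyl member, and what else varies with it?

The alcohol `[OH:6][CH2:4]C(F)F` is common to all four members. Its C4 bears a difluoromethyl group, the hydroxyl oxygen O6 with its hydrogen H6, the hydrogen H4 and a second hydrogen. On the imine side, N5 carries a methyl group, and C2 carries one hydrogen and the group that varies.

Reading the drawing, H4 moves from C4 to C2 and H6 moves from O6 to N5. Two bonds form, H4-C2 and H6-N5, and two break, H4-C4 and O6-H6. In the same step C4-O6 rises to a double bond and C2-N5 drops to a single bond. The aldehyde `O=CC(F)F` comes out of every member, while the amine, here `CNCc1cccc(Cl)c1`, keeps the varied group.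

The four imines are `C/N=C/c1cccc(Cl)c1`, `C/N=C/c1cccnc1`, `C/N=C/c1cccc(C#N)c1` and `C/N=C/C1OCCO1`, in the order 3-chlorophenyl, 3-pyridyl, 3-cyanophenyl and 1,3-dioxolan-2-yl. Three of them carry a six-membered unsaturated ring, joined through a ring carbon, with the chlorine, the ring nitrogen or the cyano group meta to the point of attachment. The fourth carries a saturated five-membered ring, joined through the carbon that bears both ring oxygens. The drawings thus give two groups, three ring-bearing imines with an unsaturated neighbour on the imine carbon and one with a saturated neighbour.

The forecaster reasoned that the barrier would depend on how willingly C2 accepts a hydride and on how much the group on C2 stabilises the starting imine. The forecaster thought that C2 would gain negative charge on the way to the saddle point, so groups withdrawing electrons from C2 should lower the barrier. Groups conjugated with the imine double bond should raise it, because that conjugation would be lost in the saturated amine. The forecaster judged that the 1,3-dioxolan-2-yl member would have no conjugation to give up and that its two oxygen atoms would pull electrons from C2. That should give it the lowest barrier. The forecaster argued that the three ring-bearing members would follow the strength of withdrawal at the meta position. The cyano group should then give the lowest barrier of the three, the 3-pyridyl member should sit just above it, and chlorine should leave the 3-chlorophenyl member with the highest barrier.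

For the energies that come next, here the level is ωB97M-V/def2-TZVP//B3LYP-D3(BJ)/def2-SVP in the gas phase, energies are told in electronic energy and a barrier is measured from the separated molecules, save where something else is named. The blind forecast that the barriers would rise in the order the 1,3-dioxolan-2-yl member, the 3-cyanophenyl member, the 3-pyridyl member and the 3-chlorophenyl member holds as far as the calculation tells them apart: in rising order of the barrier in electronic energy above the separated molecules at ωB97M-V/def2-TZVP//B3LYP-D3(BJ)/def2-SVP in the gas phase: the 1,3-dioxolan-2-yl member, 28.1 kcal/mol; the 3-chlorophenyl member, 29.8 kcal/mol, and the 3-pyridyl member, 30.1 kcal/mol, and the 3-cyanophenyl member, 30.4 kcal/mol, about the same. The barriers cover a range of 2.3 kcal/mol between the lowest and the highest value of the barrier in electronic energy above the separated molecules at ωB97M-V/def2-TZVP//B3LYP-D3(BJ)/def2-SVP in the gas phase in the series.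

Does the reaction energy vary from member to member along with the barrier? In the calculation, in rising order of the reaction energy in electronic energy between the separate, relaxed molecules of the two sides at ωB97M-V/def2-TZVP//B3LYP-D3(BJ)/def2-SVP in the gas phase: the 1,3-dioxolan-2-yl member, 1.1 kcal/mol; the 3-cyanophenyl member, 5.8 kcal/mol, and the 3-chlorophenyl member, 6.1 kcal/mol, and the 3-pyridyl member, 6.6 kcal/mol, about the same.

The geometry of the saddle point is the next thing to ask about. The bond orders are of Wiberg's kind, in the IAO basis and the charges are IAO charges, at B3LYP-D3(BJ)/def2-SVP. As for its place on the path, the transition state is central in all four members.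

Where does H6 stand between its two neighbours? In the optimised structures, in rising order of the length of O6-H6 at the transition state: the 1,3-dioxolan-2-yl member, 1.40 Å; the 3-cyanophenyl member, 1.58 Å, and the 3-chlorophenyl member, 1.59 Å, and the 3-pyridyl member, 1.60 Å, about the same. For the bond that H6 forms, in rising order of the length of H6-N5 at the transition state: the 3-pyridyl member, 1.06 Å, and the 3-chlorophenyl member, 1.07 Å, and the 3-cyanophenyl member, 1.07 Å, about the same; the 1,3-dioxolan-2-yl member, 1.13 Å.

What of H4, which stands between C4 and C2? The 3-chlorophenyl saddle point has an H4-C2 distance of 1.51 Å at the transition state of the 3-chlorophenyl member and an H4-C4 distance of 1.29 Å. The 1,3-dioxolan-2-yl saddle point has an H4-C2 distance of 1.53 Å at the transition state of the 1,3-dioxolan-2-yl member and an H4-C4 distance of 1.27 Å.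

Setting the two hydrogens against each other within one member, O6-H6 is further along than H4-C4 at the transition state of the 1,3-dioxolan-2-yl member. The same comparison for the 3-chlorophenyl member reads from the other side: H6-N5 is further along than H4-C4 at the transition state of the 3-chlorophenyl member.

Now the charges around H6. The 3-chlorophenyl saddle point carries -0.54 e on O6 at the transition state of the 3-chlorophenyl member and 0.27 e on H6. The 1,3-dioxolan-2-yl saddle point carries -0.53 e on O6 at the transition state of the 1,3-dioxolan-2-yl member and 0.28 e on H6.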